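Two ring compounds meet one and the same aldehyde, `CC(=O)OCC=O`. The chloro member starts from `Cl[c:5]1o[cH:3][cH:9][cH:1]1`, with chlorine on C5, and the ethyl member starts from `CC[c:5]1o[cH:3][cH:9][cH:1]1`, with an ethyl group on that same atom. The whole change is this one group. C5 also carries the ring oxygen and is joined to C1. The chloro reaction as drawn is `Cl[c:5]1o[cH:3][cH:9][cH:1]1.CC(=O)OC[CH:8]=[O:4]>>CC(=O)OC[C@H:8]1[C@H:3]2O[C@:5](Cl)([CH:1]=[CH:9]2)[O:4]1`, and the ethyl reaction has the same labels. C3-C8 forms and C5-O4 forms, so the varied group stands directly on an atom that gains a bond. The carbonyl bond C8-O4 drops to a single bond. In the ring, C3-C9 and C1-C5 drop to single bonds and C9-C1 rises to a double bond. The products are `CC(=O)OC[C@@H:8]1[O:4][C@@:5]2(Cl)[CH:1]=[CH:9][C@@H:3]1O2` and `CC[C@@:5]12[CH:1]=[CH:9][C@@H:3](O1)[C@@H:8](COC(C)=O)[O:4]2`, bridged bicycles in which C5 bears two oxygens and the varied group.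

The forecaster pictured the ring as the partner that would give electrons to the carbonyl group. It reasoned that an ethyl group on C5 would raise the occupied level of the ring and would stabilise positive charge developing there. It thought that chlorine would lower that level and make the ring a poorer donor. It expected the cost of the ethyl group at the forming quaternary centre to weigh less than the penalty from chlorine. The forecaster concluded that the ethyl member would have the lower barrier and guessed a size for the gap.

The level is ωB97M-V/def2-TZVP//B3LYP-D3(BJ)/def2-SVP in the gas phase, the energies are given in electronic energy and a barrier is counted from the separated molecules, unless something else is named. On the direction of the effect, the blind forecast that the ethyl member would have the lower barrier holds: the barrier in electronic energy above the separated molecules at ωB97M-V/def2-TZVP//B3LYP-D3(BJ)/def2-SVP in the gas phase for the ethyl member, 19.9 kcal/mol, is lower than that for the chloro member, 22.2 kcal/mol. The size of the effect comes next: the blind forecast of 2.0 kcal/mol for the gap by which the ethyl member would lie below the other, both barriers taken in electronic energy above the separated molecules at ωB97M-V/def2-TZVP//B3LYP-D3(BJ)/def2-SVP in the gas phase, came out 0.3 kcal/mol too small, which counts as a hit. In the calculation, the barrier in electronic energy above the separated molecules at ωB97M-V/def2-TZVP//B3LYP-D3(BJ)/def2-SVP in the gas phase of the chloro member lies 2.3 kcal/mol above that of the ethyl member.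

The transition state of the chloro member is exo, with the reacting atoms in a ring of six. That of the ethyl member is exo, with a ring of six. For what follows, the bond orders are of Wiberg's kind, in the IAO basis, at B3LYP-D3(BJ)/def2-SVP. The bond to ask about is C5-O4, which closes on the atom bearing the varied group. C3-C8 is further along than C5-O4 at the transition state of the chloro member, and at the transition state of the ethyl member, C5-O4 is less advanced than C3-C8. Across the two forming bonds, the two members are about the same in the mean share of their change in bond order that the two forming bonds have made, the share of its change in bond order that C3-C8 has made, the share of its change in bond order that C5-O4 has made and the synchronicity, all at the transition state. As for the place of the saddle point on the path, the transition state is central in both members.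

At the end of the step, the reaction energy in electronic energy between the separate, relaxed molecules of the two sides at ωB97M-V/def2-TZVP//B3LYP-D3(BJ)/def2-SVP in the gas phase for the ethyl member, -2.3 kcal/mol, is higher than that for the chloro member, -3.4 kcal/mol. One further pair of barriers comes from the geometry calculation itself: the barrier in electronic energy above the separated molecules at B3LYP-D3(BJ)/def2-SVP in the gas phase for the chloro member, 20.2 kcal/mol, is higher than that for the ethyl member, 18.1 kcal/mol.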